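`C[N:5]1[C:1](=[O:7])[C:3](=[O:8])[CH:10]=[C:9]1c1cccnc1`

A methyl group on N5, a pyridine ring on C9, one hydrogen on C10 and carbonyl oxygens on C1 and C3: that is what surrounds the reacting atoms in `C[N:5]1[C:1](=[O:7])[C:3](=[O:8])[CH:10]=[C:9]1c1cccnc1>>C/[N:5]=[C:9](\c1cccnc1)[CH:10]=[C:3]=[O:8].[C-:1]#[O+:7]`. As drawn, from left to right, this step is a loss of carbon monoxide from a pyrrole-2,3-dione to an imidoylketene. The starting molecule is a five-membered ring of one nitrogen and four carbons. Going round it from the nitrogen, N5 is bonded to C1, C1 to C3, C3 to C10, C10 to C9, and C9 back to N5. C1 and C3 are neighbours, so the two carbonyl groups stand side by side, and the ring double bond lies between C10 and C9. N5 has three single bonds: to the methyl carbon, to C1 and to C9. C1 carries O7 and is bonded within the ring to N5 and C3. The nitrogen of the pyridine ring belongs to no bond that changes.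

Two bonds break, N5-C1 and C1-C3, and both are bonds to the same carbon. That carbon leaves with O7 as carbon monoxide, `[C-:1]#[O+:7]`, where C1-O7 rises to a triple bond, with a formal negative charge on C1 and a formal positive charge on O7. The other product is the open chain `C/[N:5]=[C:9](/[CH:10]=[C:3]=[O:8])c1cccnc1`. In it, N5-C9 rises to a double bond, giving an imine nitrogen that keeps its methyl group; C10-C9 drops to a single bond; and C3-C10 rises to a double bond, so C3 now ends a ketene unit, double-bonded to both C10 and O8.

On geometries from B3LYP-D3(BJ)/def2-SVP throughout: electronic energies in the gas phase, with barriers from the reactant at its lowest located minimum. Between M06-2X/def2-TZVP and ωB97M-V/def2-TZVP this step's barrier moves by 0.0 kcal/mol: from 43.0 kcal/mol to 43.0 kcal/mol. That move has a median of +0.1 kcal/mol in its class (176 steps computed alike) and runs from -0.3 kcal/mol to +0.5 kcal/mol in eight of ten: this step lies inside that span. The class's median move, +0.1 kcal/mol, is small: what counts on a next step of this class computed alike is the allowance: the barrier at M06-2X/def2-TZVP with the median added came within 0.4 kcal/mol of the barrier at ωB97M-V/def2-TZVP in eight of ten or more of these steps. For this step the sum is 43.1 kcal/mol and the barrier at ωB97M-V/def2-TZVP 43.0 kcal/mol: 0.1 kcal/mol apart, within the allowance; with nothing added the two barriers lie 0.0 kcal/mol apart; this step is itself among the 176 steps counted.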